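The step as drawn runs `C/[CH:8]=[CH:2]/[CH2:5][B-:3](F)(F)[N+:4](C1CC1)=[CH2:7]>>C[C@H:8]([CH2:7][N:4](C1CC1)[B:3](F)F)[CH:2]=[CH2:5]`. C8 carries a methyl group and is double-bonded to C2. C2 is joined to C5, and C5 to B3. B3 carries two fluorine atoms and a formal negative charge. Its neighbour N4 carries a cyclopropyl group and a formal positive charge, and N4 is double-bonded to C7, a methylene end. As drawn, from left to right, this step is a transfer of the allyl group from boron to the imine carbon within the adduct of an allylborane with an imine, over a ring of six, giving an aminoborane.

The drawing also names what has to change: C8-C7 forms and C5-B3 breaks. C8-C2 drops to a single bond, C2-C5 rises to a double bond, and N4-C7 drops to a single bond. At the transition state the reacting atoms form a ring of six, a boat.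

A drawing says nothing about energy, though. How high is that saddle point above the reactant? And is "the barrier" one number at all, or does it depend on what is being counted?

A sceptic first asks what the count rests on: here the level is ωB97M-V/def2-TZVP//B3LYP-D3(BJ)/def2-SVP in the gas phase, energies are told in electronic energy and a barrier is measured from the reactant at its lowest located minimum, save where something else is named. The calculation gives a barrier of 15.4 kcal/mol above the reactant at its lowest located minimum, in electronic energy at ωB97M-V/def2-TZVP//B3LYP-D3(BJ)/def2-SVP in the gas phase. What has to be known next is what vibration does to that figure. Counting zero-point energy gives a barrier of 15.7 kcal/mol above the reactant at its lowest located minimum, in electronic energy with zero-point energy at ωB97M-V/def2-TZVP//B3LYP-D3(BJ)/def2-SVP in the gas phase. And the enthalpy? It comes out as a barrier of 14.8 kcal/mol above the reactant at its lowest located minimum, in enthalpy at ωB97M-V/def2-TZVP//B3LYP-D3(BJ)/def2-SVP in the gas phase.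

A free energy demands a choice: how are the low modes handled? The harmonic treatment yields a barrier of 19.1 kcal/mol above the reactant at its lowest located minimum, in free energy (harmonic, 1 atm) at ωB97M-V/def2-TZVP//B3LYP-D3(BJ)/def2-SVP in the gas phase. Low modes after Grimme yield a barrier of 17.6 kcal/mol above the reactant at its lowest located minimum, in free energy (low modes after Grimme, 1 atm) at ωB97M-V/def2-TZVP//B3LYP-D3(BJ)/def2-SVP in the gas phase.

One more choice remains. The standard state of a free energy for a dissolved species is the reference concentration at which each species is taken to be present when that free energy is stated. Referred to such a concentration, the harmonic treatment has a barrier of 19.1 kcal/mol above the reactant at its lowest located minimum, in free energy (harmonic, 1 M) at ωB97M-V/def2-TZVP//B3LYP-D3(BJ)/def2-SVP in the gas phase. Low modes after Grimme have a barrier of 17.6 kcal/mol above the reactant at its lowest located minimum, in free energy (low modes after Grimme, 1 M) at ωB97M-V/def2-TZVP//B3LYP-D3(BJ)/def2-SVP in the gas phase. How large is that correction on the energies of the geometry's own level? Going from electronic energy to free energy (low modes after Grimme, 1 M) at B3LYP-D3(BJ)/def2-SVP in the gas phase raises the barrier, counted from the reactant at its lowest located minimum, by 2.2 kcal/mol.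

So far one level has carried the energies. What if others take over on the same structures? Level after level on the same structures (the saddle point and the minima on both sides, from B3LYP-D3(BJ)/def2-SVP), the barrier in electronic energy above the reactant at its lowest located minimum in the gas phase reads 11.8 kcal/mol at B3LYP-D3(BJ)/def2-SVP, 14.3 kcal/mol at M06-2X/6-311+G(d,p), 15.6 kcal/mol at ωB97X-D/6-311+G(d,p) and 15.4 kcal/mol at ωB97M-V/def2-TZVP. How far does each stand from the level that made the geometries? For this saddle point, with B3LYP-D3(BJ)/def2-SVP as the reference, M06-2X/6-311+G(d,p)//B3LYP-D3(BJ)/def2-SVP gives a barrier, counted from the reactant at its lowest located minimum, that is 2.5 kcal/mol higher, in electronic energy in the gas phase. In the same comparison, with B3LYP-D3(BJ)/def2-SVP as the reference, ωB97X-D/6-311+G(d,p)//B3LYP-D3(BJ)/def2-SVP gives a barrier, counted from the reactant at its lowest located minimum, that is 3.8 kcal/mol higher, in electronic energy in the gas phase.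

Where does the step lead? The step has a reaction energy of -22.9 kcal/mol between the minima at the two ends of the path, in electronic energy at ωB97M-V/def2-TZVP//B3LYP-D3(BJ)/def2-SVP in the gas phase. It shows a reaction energy of -20.7 kcal/mol between the minima at the two ends of the path, in electronic energy at B3LYP-D3(BJ)/def2-SVP in the gas phase.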